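`Cl[C:1]#[N+:5][N-:9]c1ccccc1.COC[CH:6]=[CH2:3]`

Two bonds have to be made, C1-C3 and N9-C6, and the whole change is `Cl[C:1]#[N+:5][N-:9]c1ccccc1.COC[CH:6]=[CH2:3]>>COC[C@H:6]1[N:9](c2ccccc2)[N:5]=[C:1](Cl)[CH2:3]1`. The step drawn here, read from left to right, is a 1,3-dipolar cycloaddition of a nitrile imine to an alkene. Reading the left side: in `Cl[C:1]#[N+:5][N-:9]c1ccccc1` the chain runs from the chlorine through C1 to N5 and on to N9, and the phenyl ring hangs on N9. Formal charges, for my own bookkeeping: plus on N5, minus on N9. C1 and N9 are the atoms that take on the new bonds. In `[CH2:3]=[CH:6]COC`, C3 is the methylene end of the double bond and C6 is the alkene carbon carrying the methoxymethyl group. So C1 pairs with C3 and N9 with C6. Also on my list: C1-N5 is drawn triple on the left and double on the right, and C3-C6 is drawn double on the left and drops to a single bond on the right.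

Going round the ring in `COC[C@@H:6]1[CH2:3][C:1](Cl)=[N:5][N:9]1c1ccccc1`: N9, N5, C1, C3, C6, and back to N9, five atoms, with the chlorine still on C1, the phenyl ring on N9 and the methoxymethyl group on C6. On the right, N5 is bonded to C1 and N9 alone, and C3 is a ring methylene between C1 and C6. C6 bears four different groups there: hydrogen, N9, C3 and the methoxymethyl group.

For these notes, the setting, unless another is named: electronic energy, B3LYP-D3(BJ)/def2-SVP, the gas phase, with a barrier measured from the complex of the two partners. Also, by bond order is meant the Wiberg bond order in the IAO basis.

Where on the path does the transition state lie? The transition state comes at 23% of the stretch of the path in which the bonds change. Judged by how far the bond changes have come at the transition state, 15% on average (under 40% early, over 60% late), the transition state is early; the per cent of the stretch says where it lies on the way, which is another measure.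

What are the lengths of C1-C3 and N9-C6 along the way? At 23% of the stretch of the path in which the bonds change, the electronic energy at B3LYP-D3(BJ)/def2-SVP in the gas phase is 2.7 kcal/mol above the complex of the two partners, with C1-C3 at 2.41 Å (bond order 0.19), N9-C6 at 2.65 Å (0.13).

How high is the barrier? The calculation gives a barrier of 2.7 kcal/mol at B3LYP-D3(BJ)/def2-SVP in the gas phase, in electronic energy, above the complex of the two partners. Beside it stands a barrier of 5.6 kcal/mol at ωB97M-V/def2-TZVP//B3LYP-D3(BJ)/def2-SVP in the gas phase, in electronic energy, above the complex of the two partners.

The path runs in two stages through a single transition state, with no minimum between them.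

Then the two new bonds again, C1-C3 and N9-C6: at 99% of the stretch of the path in which the bonds change, the electronic energy at B3LYP-D3(BJ)/def2-SVP in the gas phase is 51.2 kcal/mol below the complex of the two partners, with C1-C3 at 1.52 Å (bond order 0.99), N9-C6 at 1.68 Å (0.86). The point at 99% of that stretch is not the path's end: its energy stands 15.9 kcal/mol above the minimum at the product end of the path. The step has a reaction energy of -67.1 kcal/mol at B3LYP-D3(BJ)/def2-SVP in the gas phase, in electronic energy, between the minima at the two ends of the path.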